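What can I read off this step from its structures, and what margin should I keep on its computed barrier?

Let us take it patiently, and begin with what sits on the atoms that react, as the drawing gives them: `Fc1ccccc1[C:3]#[N+:4][O-:8].COC[C:7]#[CH:6]>>COC[c:7]1[c:3](-c2ccccc2F)[n:4][o:8][cH:6]1`. The step drawn here, read from left to right, is a 1,3-dipolar cycloaddition of a nitrile oxide to an alkyne. The nitrile oxide, `Fc1ccccc1[C:3]#[N+:4][O-:8]`, carries a phenyl ring on C3, and that ring has a fluorine on the carbon next to its point of attachment. Its reacting atoms form a chain from C3 through N4 to O8, with a triple bond between C3 and N4, a formal positive charge on N4 and a formal negative charge on O8. The alkyne, `COC[C:7]#[CH:6]`, has its triple bond between C7 and C6. Its C6 end bears a hydrogen, and its C7 end bears a methoxymethyl group.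

Two new bonds are drawn. C3-C7 forms between the carbon of the nitrile oxide and the alkyne carbon that bears the methoxymethyl group. O8-C6 forms between the oxygen and the alkyne carbon that bears the hydrogen. The product, `COC[c:7]1[c:3](-c2ccccc2F)[n:4][o:8][cH:6]1`, is an isoxazole, a ring of five atoms, in which C3 and C7 are neighbours and C6 stands between C7 and O8. C3-N4 and C7-C6, each drawn triple on the left, are ring bonds on the right, and neither N4 nor O8 carries a formal charge there.

The level is B3LYP-D3(BJ)/def2-SVP throughout, and the kind of energy is electronic; each barrier stands above the separated molecules; the structures are the gas-phase ones throughout, and a solvent model is laid on them in single-point calculations. This step has a barrier of 8.3 kcal/mol in the gas phase and one of 9.7 kcal/mol in a conductor-like polarizable continuum model of toluene: the change of medium shifts the barrier by +1.4 kcal/mol. Across the 285 steps counted in this class, the shifts centre on a median of +1.1 kcal/mol, with eight of ten inside +0.6 kcal/mol to +1.6 kcal/mol; this step is one of the counted; it lies within that span. For a further step that belongs to this class, the barrier in the conductor-like model of toluene is estimated as the one in the gas phase plus 1.1 kcal/mol, in most cases within 0.5 kcal/mol (so far does the span reach from its median); no error of a continuum model is in that margin, only the spread of the shift. For the step at hand, 8.3 kcal/mol plus 1.1 kcal/mol gives 9.4 kcal/mol, beside 9.7 kcal/mol computed in the conductor-like model of toluene, so that 0.3 kcal/mol lies between the two, inside the margin; with nothing added the gap would be 1.4 kcal/mol.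

How often such an estimate holds was counted on some computed cases of the class; for further cases it may hold less often.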